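A: How high is the barrier for this step, and how far does the number differ from level to level?

B: Start with the drawing: `C[C:2](=[O:9])[O:1][CH2:5][C@@H:3](C)c1ccc(F)cc1>>C[C:2]([OH:9])=[O:1].C[C:3](c1ccc(F)cc1)=[CH2:5]`. C3 carries a methyl group, H3 and a phenyl ring with fluorine para to C3. Next to it stands the methylene carbon C5, which is bonded to O1 of the ester group. O1 is bonded to C2, and C2 bears a methyl group and the doubly bonded O9.

Reading across the arrow, H3-O9 forms, H3-C3 breaks and C5-O1 breaks. C3-C5 rises to a double bond, O1-C2 rises to a double bond and C2-O9 drops to a single bond. The step drawn here, read from left to right, is an ester pyrolysis (syn elimination of an acid from a carboxylic or carbonic ester). At the saddle point, H3, O9, C2, O1, C5 and C3 form a ring of six atoms.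

That saddle point and the minima on both sides were optimised at B3LYP-D3(BJ)/def2-SVP in gas phase. Each further level is a single point on those geometries. Two questions are open. How high is the barrier at the geometry's own level? And what does each of the other levels give for this same saddle point?

What follows is electronic energy at B3LYP-D3(BJ)/def2-SVP in the gas phase, with each barrier counted from the reactant at its lowest located minimum, wherever nothing else is named. The geometry's own level gives a barrier that comes to 46.8 kcal/mol in electronic energy above the reactant at its lowest located minimum at B3LYP-D3(BJ)/def2-SVP in the gas phase. Turning to the single points, the calculation arrives at a barrier that comes to 49.2 kcal/mol in electronic energy above the reactant at its lowest located minimum at B3LYP/6-31G(d)//B3LYP-D3(BJ)/def2-SVP in the gas phase. The next level has a barrier that comes to 53.4 kcal/mol in electronic energy above the reactant at its lowest located minimum at M06-2X/6-311+G(d,p)//B3LYP-D3(BJ)/def2-SVP in the gas phase. Its partner with the other basis set has a barrier that comes to 52.9 kcal/mol in electronic energy above the reactant at its lowest located minimum at M06-2X/def2-TZVP//B3LYP-D3(BJ)/def2-SVP in the gas phase. The third pair of single points opens with a barrier that comes to 51.5 kcal/mol in electronic energy above the reactant at its lowest located minimum at ωB97X-D/6-311+G(d,p)//B3LYP-D3(BJ)/def2-SVP in the gas phase. It closes with a barrier that comes to 51.5 kcal/mol in electronic energy above the reactant at its lowest located minimum at ωB97X-D/def2-TZVP//B3LYP-D3(BJ)/def2-SVP in the gas phase.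

Now the energy of the reaction itself. The geometry's own level shows a 16.8 kcal/mol reaction energy in electronic energy between the separate, relaxed molecules of the two sides at B3LYP-D3(BJ)/def2-SVP in the gas phase. In the same order, the single points give a 13.6 kcal/mol reaction energy in electronic energy between the separate, relaxed molecules of the two sides at B3LYP/6-31G(d)//B3LYP-D3(BJ)/def2-SVP in the gas phase and a 15.2 kcal/mol reaction energy in electronic energy between the separate, relaxed molecules of the two sides at M06-2X/6-311+G(d,p)//B3LYP-D3(BJ)/def2-SVP in the gas phase. Next stand a 14.3 kcal/mol reaction energy in electronic energy between the separate, relaxed molecules of the two sides at M06-2X/def2-TZVP//B3LYP-D3(BJ)/def2-SVP in the gas phase and a 15.2 kcal/mol reaction energy in electronic energy between the separate, relaxed molecules of the two sides at ωB97X-D/6-311+G(d,p)//B3LYP-D3(BJ)/def2-SVP in the gas phase. The remaining level has a 14.6 kcal/mol reaction energy in electronic energy between the separate, relaxed molecules of the two sides at ωB97X-D/def2-TZVP//B3LYP-D3(BJ)/def2-SVP in the gas phase.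

How far does each barrier lie from the one at the geometry's own level? Taking the levels in the same order, going from B3LYP-D3(BJ)/def2-SVP to B3LYP/6-31G(d)//B3LYP-D3(BJ)/def2-SVP, in electronic energy in the gas phase, raises the barrier, counted from the reactant at its lowest located minimum, by 2.4 kcal/mol. Next, going from B3LYP-D3(BJ)/def2-SVP to M06-2X/6-311+G(d,p)//B3LYP-D3(BJ)/def2-SVP, in electronic energy in the gas phase, raises the barrier, counted from the reactant at its lowest located minimum, by 6.6 kcal/mol. For the partner level, going from B3LYP-D3(BJ)/def2-SVP to M06-2X/def2-TZVP//B3LYP-D3(BJ)/def2-SVP, in electronic energy in the gas phase, raises the barrier, counted from the reactant at its lowest located minimum, by 6.1 kcal/mol. Then, going from B3LYP-D3(BJ)/def2-SVP to ωB97X-D/6-311+G(d,p)//B3LYP-D3(BJ)/def2-SVP, in electronic energy in the gas phase, raises the barrier, counted from the reactant at its lowest located minimum, by 4.7 kcal/mol. Finally, going from B3LYP-D3(BJ)/def2-SVP to ωB97X-D/def2-TZVP//B3LYP-D3(BJ)/def2-SVP, in electronic energy in the gas phase, raises the barrier, counted from the reactant at its lowest located minimum, by 4.7 kcal/mol.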